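`COC(=O)C[C:4]1([Se@@:6](C)=[O:2])CC[CH2:9]1`

Let us begin with what hangs where. We have a ring of four carbons on the board. C4 is a ring carbon without hydrogen: it bears Se6 and a side chain of one methylene group that ends in the methyl ester. Se6 carries a methyl group and the oxygen O2. C9 stands next to C4 in the ring and holds H9. Written out, the step is `COC(=O)C[C:4]1([Se@@:6](C)=[O:2])CC[CH2:9]1>>COC(=O)C[C:4]1=[CH:9]CC1.C[Se:6][OH:2]`.

As drawn, from left to right, this step is a selenoxide syn elimination.

Reading the two sides against each other, H9-O2 forms, H9-C9 breaks, C4-Se6 breaks, Se6-O2 drops to a single bond, and C9-C4 rises to a double bond.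

What might we look for before any number? The forecaster reasoned that the ring lines up the oxygen and the hydrogen at no conformational cost. It thought the carbon-selenium bond weak and the oxygen basic enough for an easy hydrogen transfer. A penalty should come from placing the new double bond in the small ring. The forecaster argued that a strong bond from oxygen to hydrogen and a new pi bond should outweigh the weak bonds lost at selenium. A penalty in the product's ring should eat into that gain, and the forecaster concluded that the step would still be downhill.

Now we need a convention for the board: unless something else is named, barriers are counted from the reactant at its lowest located minimum and given in electronic energy, in the gas phase, at ωB97M-V/def2-TZVP//B3LYP-D3(BJ)/def2-SVP.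

The calculation gives a 26.6 kcal/mol barrier in electronic energy above the reactant at its lowest located minimum at ωB97M-V/def2-TZVP//B3LYP-D3(BJ)/def2-SVP in the gas phase. On the height of this climb, the blind forecast of 21.0 kcal/mol for the barrier in electronic energy above the reactant at its lowest located minimum at ωB97M-V/def2-TZVP//B3LYP-D3(BJ)/def2-SVP in the gas phase came out 5.6 kcal/mol too low.

That is the bare electronic energy, so we go through the other kinds one at a time. Zero-point energy is the energy of vibration that every molecule keeps even in its lowest vibrational state. With that term in place we have a 22.9 kcal/mol barrier in electronic energy with zero-point energy above the reactant at its lowest located minimum at ωB97M-V/def2-TZVP//B3LYP-D3(BJ)/def2-SVP in the gas phase. Enthalpy comes next, with a 22.8 kcal/mol barrier in enthalpy above the reactant at its lowest located minimum at ωB97M-V/def2-TZVP//B3LYP-D3(BJ)/def2-SVP in the gas phase. Free energy brings a 23.2 kcal/mol barrier in free energy (harmonic, 1 atm) above the reactant at its lowest located minimum at ωB97M-V/def2-TZVP//B3LYP-D3(BJ)/def2-SVP in the gas phase. Going from electronic energy to free energy (harmonic, 1 atm) at B3LYP-D3(BJ)/def2-SVP in the gas phase lowers the barrier, counted from the reactant at its lowest located minimum, by 3.4 kcal/mol. The low modes get their own treatment in a 22.9 kcal/mol barrier in free energy (low modes after Grimme, 1 atm) above the reactant at its lowest located minimum at ωB97M-V/def2-TZVP//B3LYP-D3(BJ)/def2-SVP in the gas phase. Turning to the other standard state, we read a 23.2 kcal/mol barrier in free energy (harmonic, 1 M) above the reactant at its lowest located minimum at ωB97M-V/def2-TZVP//B3LYP-D3(BJ)/def2-SVP in the gas phase. For the low-mode treatment, that standard state comes to a 22.9 kcal/mol barrier in free energy (low modes after Grimme, 1 M) above the reactant at its lowest located minimum at ωB97M-V/def2-TZVP//B3LYP-D3(BJ)/def2-SVP in the gas phase.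

Where does the step lead? We find a -5.7 kcal/mol reaction energy in electronic energy between the minima at the two ends of the path at B3LYP-D3(BJ)/def2-SVP in the gas phase. We also have a -2.6 kcal/mol reaction energy in electronic energy between the minima at the two ends of the path at ωB97M-V/def2-TZVP//B3LYP-D3(BJ)/def2-SVP in the gas phase. Last comes a 6.7 kcal/mol reaction energy in electronic energy between the separate, relaxed molecules of the two sides at ωB97M-V/def2-TZVP//B3LYP-D3(BJ)/def2-SVP in the gas phase. The blind forecast of -2.0 kcal/mol for the reaction energy in electronic energy between the separate, relaxed molecules of the two sides at ωB97M-V/def2-TZVP//B3LYP-D3(BJ)/def2-SVP in the gas phase came out 8.7 kcal/mol too low.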